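Let us put the step on the board and read it from left to right: `C/[N:9]=[C:5](C)/[CH:3]=[C:4](/C)[O:7][C:2](C)=O>>C[N:9](/[C:5](C)=[CH:3]\[C:4](C)=[O:7])[C:2](C)=O`.

N9-C2 is the bond we have to make, and O7-C2 is the bond we have to break. The acyl group, with C2 as its carbonyl carbon, stands on O7 on the left and on N9 on the right. Let us walk along the chain that joins those two atoms. N9 carries a methyl group and is double-bonded to C5. C5 carries a methyl group and is joined by a single bond to C3, which bears one hydrogen. C3 is double-bonded to C4, and C4 carries a methyl group and O7. On the right-hand side the double bonds have changed places: C5-C3 rises to a double bond, C4-O7 rises to a double bond, N9-C5 drops to a single bond, and C3-C4 drops to a single bond. O7 is now a carbonyl oxygen, and N9 carries the acyl group as well as its methyl group.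

As drawn, from left to right, this step is a 1,5-shift of an acyl group from oxygen to nitrogen.

How high is the saddle point between these two structures? And how far does that number differ when we keep the structures and change the level? Our geometries all come from one place: the saddle point and the minima on both sides are optimised at B3LYP-D3(BJ)/def2-SVP, and every other level here is a single point on those geometries. For the bookkeeping, the level is B3LYP-D3(BJ)/def2-SVP in the gas phase and the energies are given in electronic energy, unless something else is named; a barrier is counted from the reactant at its lowest located minimum.

Let us hold the barriers back for a moment and write the shifts on the board, one level at a time. Going from B3LYP-D3(BJ)/def2-SVP to M06-2X/6-31G(d)//B3LYP-D3(BJ)/def2-SVP, in electronic energy in the gas phase, raises the barrier, counted from the reactant at its lowest located minimum, by 2.9 kcal/mol. The second column brings in another functional and another basis set. Going from B3LYP-D3(BJ)/def2-SVP to ωB97X-D/6-311+G(d,p)//B3LYP-D3(BJ)/def2-SVP, in electronic energy in the gas phase, raises the barrier, counted from the reactant at its lowest located minimum, by 1.2 kcal/mol. The third column belongs to the remaining level. Going from B3LYP-D3(BJ)/def2-SVP to PBE0-D3(BJ)/def2-TZVP//B3LYP-D3(BJ)/def2-SVP, in electronic energy in the gas phase, moves the barrier, counted from the reactant at its lowest located minimum, by 0.8 kcal/mol, which counts as about the same.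

Now the barriers themselves, in the same order, with the geometry's own level at the head of the board. In the calculation, the head entry is a barrier in electronic energy above the reactant at its lowest located minimum at B3LYP-D3(BJ)/def2-SVP in the gas phase that comes to 5.9 kcal/mol. Beside it we write a barrier in electronic energy above the reactant at its lowest located minimum at M06-2X/6-31G(d)//B3LYP-D3(BJ)/def2-SVP in the gas phase that comes to 8.8 kcal/mol. The next entry is a barrier in electronic energy above the reactant at its lowest located minimum at ωB97X-D/6-311+G(d,p)//B3LYP-D3(BJ)/def2-SVP in the gas phase that comes to 7.1 kcal/mol. The row closes with a barrier in electronic energy above the reactant at its lowest located minimum at PBE0-D3(BJ)/def2-TZVP//B3LYP-D3(BJ)/def2-SVP in the gas phase that comes to 5.1 kcal/mol.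

One question remains for the board: where does the right-hand structure lie relative to the left-hand one, entry by entry? The calculation arrives at a -11.1 kcal/mol reaction energy in electronic energy between the separate, relaxed molecules of the two sides at B3LYP-D3(BJ)/def2-SVP in the gas phase. The second entry is a -8.7 kcal/mol reaction energy in electronic energy between the separate, relaxed molecules of the two sides at M06-2X/6-31G(d)//B3LYP-D3(BJ)/def2-SVP in the gas phase. Then we write a -12.1 kcal/mol reaction energy in electronic energy between the separate, relaxed molecules of the two sides at ωB97X-D/6-311+G(d,p)//B3LYP-D3(BJ)/def2-SVP in the gas phase. The final entry is a -10.5 kcal/mol reaction energy in electronic energy between the separate, relaxed molecules of the two sides at PBE0-D3(BJ)/def2-TZVP//B3LYP-D3(BJ)/def2-SVP in the gas phase.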